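Notes to self, one ring closure. The forecaster saw the structures, the bonds that change, the level, the medium and what was asked, and it saw no number from the calculation. Drawn out, the reaction is `C(C[N:1](C)[C@H]([C@H]1COC(c2ccccc2)(c2ccccc2)O1)CCC)C[CH2:3][Br:5]>>c1cc(ccc1)C1(c2ccccc2)OC[C@@H](O1)[C@@H]([N+:1]1(C)[CH2:3]CCC1)CCC.[Br-:5]`. What happens here is a displacement of bromide by an amine of the same chain, which closes a ring. Reading the drawing: N1 carries a methyl group, a secondary carbon bearing a propyl group and an oxygen ring, and a four-carbon chain whose terminal carbon C3 bears Br5. N1-C3 forms and C3-Br5 breaks. The product has a five-membered ring and a positive charge on nitrogen, next to a separate bromide anion.

Now the forecaster's reasoning. The forecaster pictured the lone pair of N1 attacking C3 from the back. It reasoned that two neutral groups would become a cation and an anion. The forecaster argued that in the gas phase the attraction within the ion pair would have to pay for that charge separation. The forecaster inferred a late, strongly polarised transition state. The forecaster thought the nitrogen fairly hindered. The forecaster judged that its alkyl groups would make it a good donor. The ring oxygens should withdraw slightly, and the diphenyl acetal might help the departing bromide a little. The forecaster concluded that these effects would roughly cancel. Bromide should leave more readily than chloride, and a tertiary amine should react more easily than ammonia. The forecaster concluded that the barrier should stay below the one for the simplest amines in the gas phase. The forecaster expected C3-Br5 to be strongly stretched at the transition state. The forecaster reasoned that the ring constraint and the hindrance would keep N1-C3 clearly longer than in the product.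

Now the calculation. The origin of energies and geometries is OrbMol v2, which is a neural network potential. Barriers start from the path's first minimum, as gas-phase electronic energy. Height of the climb: this step has a 23.6 kcal/mol barrier. The blind forecast of 23.0 kcal/mol for the barrier turned out 0.6 kcal/mol too low. For the overall step, the calculation shows a -5.3 kcal/mol reaction energy from the first minimum to the last, the products lying together as an ion pair. The path was traced from one initial conformer.

Next, the two changing bonds. The Wiberg bond orders come from GFN2-xTB. The computation gives a bond order of 0.36 for N1-C3 at the saddle point and a bond order of 0.53 for C3-Br5. By these bond orders, the saddle lies earlier than the late transition state that the forecaster inferred. The closed ring carries an N1-C3 distance of 1.52 Å at the product end. Set beside it stands an N1-C3 distance of 2.01 Å at the saddle. The guess of 2.03 Å for N1-C3 proved 0.02 Å too long. On the bromide side there is a C3-Br5 distance of 1.96 Å at the reactant end, and next comes a C3-Br5 distance of 2.52 Å in the transition structure. The forecast of 2.62 Å for C3-Br5 came out 0.10 Å too long. The potential imitates ωB97M-V with def2-TZVPD.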